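How do I read this step off its two structures, atom by atom?

Start with the groups at the reacting atoms, in the reactant `CC(=O)OC[C:7]([C-:1](S(C)(=O)=O)[N+:2](C)=[CH2:5])=[O:4]` and the product `CC(=O)OC[C:7]1=[C:1](S(C)(=O)=O)[N:2](C)[CH2:5][O:4]1`. The step drawn here, read from left to right, is a ring closure of an acyl azomethine ylide to a 4-oxazoline.

In the reactant, C1 bears a methylsulfonyl group and the formal negative charge. Next to it, N2 bears a methyl group and the formal positive charge. The molecule is neutral overall, with its two formal charges on neighbouring atoms. C7 is the carbonyl carbon of the acyl group and carries an acetoxymethyl group. The atoms that meet are O4, the carbonyl oxygen, and C5, a methylene end doubly bonded to N2.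

The product is a neutral molecule with no formal charges, and it contains a five-membered ring of one oxygen, one nitrogen and three carbons. The new bond is C5-O4, which closes that ring. No bond is drawn as breaking outright. N2-C5 drops to a single bond, and the formal positive charge on N2 is gone. C7-O4 drops to a single bond too, and O4 becomes the ring oxygen. C1-C7 rises to a double bond, and the formal negative charge on C1 is gone. That double bond lies inside the ring.

The class is one in which one molecule becomes another; a single level serves throughout, B3LYP-D3(BJ)/def2-SVP in the gas phase, for geometries and harmonic frequencies too; each reaction energy is the difference between the reactant and the product, each at its lowest located minimum: what the product side has, less what the reactant side has. For this step the calculation gives a reaction energy of -9.5 kcal/mol in electronic energy and of -8.3 kcal/mol with zero-point energy: its correction is +1.2 kcal/mol. The correction is a change in zero-point energy, the energy that every vibration keeps even at absolute zero: no molecule is gained or lost here, so the correction reflects stiffer or softer vibrations, not more or fewer of them. Leaving the class aside and counting all 17,607 computed steps in which one molecule becomes another, none larger than 26 non-hydrogen atoms, the corrections have their median at 0.0 kcal/mol; -0.9 kcal/mol to +1.9 kcal/mol holds four in five; without a class to go by, the rule by the count of molecules gives the estimate: the electronic reaction energy itself, with a margin of 1.9 kcal/mol. Counting this class alone, 55 steps give a median correction of +1.1 kcal/mol, four in five between +0.9 kcal/mol and +1.3 kcal/mol; this step lies inside that range. The class's own rule puts the reaction energy with zero-point energy of a further step of the class at its electronic reaction energy plus 1.1 kcal/mol, margin 0.2 kcal/mol (how far that range reaches from its median: at least four in five of the counted steps stay within that margin); it is the correction's spread that the margin measures: how accurate the reaction energy is at this level is another matter. Worked on this step, the rule by the count of molecules keeps -9.5 kcal/mol; the calculation has -8.3 kcal/mol; the two lie 1.2 kcal/mol apart, inside the count's margin of 1.9 kcal/mol. The class's rule yields -9.5 kcal/mol plus 1.1 kcal/mol, that is -8.4 kcal/mol, and leaves 0.1 kcal/mol to the computed -8.3 kcal/mol: inside the class's margin of 0.2 kcal/mol; on this step the class's rule is the closer of the two.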